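Note to self, straight off the drawing, the groups on the reacting atoms: `CN(C)C(=O)C[N+:8]([B-:4](F)(F)[CH2:9][CH:1]=[CH2:7])=[CH2:2]>>CN(C)C(=O)C[N:8]([B:4](F)F)[CH2:2][CH2:7][CH:1]=[CH2:9]`. The step drawn here, read from left to right, is a transfer of the allyl group from boron to the imine carbon within the adduct of an allylborane with an imine, over a ring of six, giving an aminoborane. In the reactant, B4 carries two fluorines, N8, and the allyl chain, attached through its methylene C9. The formal charges are minus on B4 and plus on N8. Besides B4, N8 carries a methylene linked to the carbonyl carbon of the dimethylamide group, and it is double-bonded to the imine carbon C2, a methylene end with two hydrogens. The allyl chain runs C9, C1, C7, with C7 a terminal methylene double-bonded to C1. Now the changes. The new bond C7-C2 forms and C9-B4 breaks. C7-C1 drops to a single bond, C1-C9 rises to a double bond, and N8-C2 drops to a single bond. At the saddle point the reacting atoms C7, C1, C9, B4, N8 and C2 form a ring of six, a chair. The product carries no formal charges: N8 now bears a four-carbon chain that ends in a terminal alkene, and B4 bears no carbon. In this class one molecule passes through the saddle point; level, geometries and harmonic frequencies: B3LYP-D3(BJ)/def2-SVP; an ideal gas, 298.15 K, 1 atm; barriers count from the reactant at its lowest located minimum. The Gibbs free energy of activation is the electronic barrier plus the changes in zero-point energy and thermal enthalpy, plus the entropy term, which is minus the temperature times the change in entropy. This step's barrier goes from 4.2 kcal/mol in electronic energy to 6.3 kcal/mol in free energy: by +2.1 kcal/mol. A median correction of +1.6 kcal/mol comes from 192 counted steps of the class; the range +1.0 kcal/mol to +2.4 kcal/mol covers four of five; the step told here lies inside that range. The electronic barrier of a further step, raised by 1.6 kcal/mol, estimates the barrier in free energy; the margin, 0.8 kcal/mol, was enough for at least four in five counted steps. For this step the sum is 5.8 kcal/mol, the computed barrier 6.3 kcal/mol: a gap of 0.5 kcal/mol, inside the margin.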